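The bonds to be made and broken can be read from the atom labels of `C[Si:9](C)(C)[N:4](c1cccnc1)[CH:7]=[O:3]>>C[Si:9](C)(C)[O:3]/[CH:7]=[N:4]/c1cccnc1`. Si9-O3 forms. Si9-N4 breaks. As drawn, from left to right, this step is a 1,3-shift of a silyl group from nitrogen to oxygen. On the left stands `C[Si:9](C)(C)[N:4]([CH:7]=[O:3])c1cccnc1`, a formamide in which N4 has three partners: the trimethylsilyl group, the formyl carbon C7 and a pyridine ring. Si9 bears three methyl groups, and N4 is its fourth partner. C7 bears one hydrogen and is double-bonded to O3, while N4-C7 is drawn as a single bond. The pyridine ring is joined to N4 through a ring carbon, with one other ring carbon between that atom and the ring nitrogen. On the right stands `C[Si:9](C)(C)[O:3]/[CH:7]=[N:4]/c1cccnc1`, a silyl imidate. N4-C7 rises to a double bond and C7-O3 drops to a single bond. O3 now links Si9 to C7, and Si9 bears O3 as its fourth partner beside the three methyl groups. N4 has two partners, C7 and the ring carbon. The new double bond is drawn with O3 and the pyridine ring on opposite sides. Only the level of the energy changes: the geometries are those of B3LYP-D3(BJ)/def2-SVP; each reaction energy is taken between the reactant and the product, each at its lowest located minimum; all energies are electronic energies in the gas phase. This step's reaction energy is 1.7 kcal/mol at B3LYP-D3(BJ)/def2-SVP and 0.1 kcal/mol at ωB97M-V/def2-TZVP: the reaction energy shifts by -1.6 kcal/mol. Within the class, over 198 counted steps, shifts run from -2.9 kcal/mol to -1.3 kcal/mol in eight cases of ten, with a median of -1.7 kcal/mol; among those counted, this step lies inside that span. For a further step of this class, its reaction energy at B3LYP-D3(BJ)/def2-SVP less 1.7 kcal/mol stands for the one at ωB97M-V/def2-TZVP, usually to within 1.2 kcal/mol, as far as that span reaches from the median; that margin is on the change of level alone. On this step: 1.7 kcal/mol less 1.7 kcal/mol gives 0.0 kcal/mol; the calculation at ωB97M-V/def2-TZVP has 0.1 kcal/mol; 0.1 kcal/mol apart, inside the margin.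

How often such an estimate holds was counted on some computed cases of the class; for further cases it may hold less often.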